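Read as drawn, the two alkenes `[CH2:6]=[CH:7]CC#N` and `[CH2:6]=[CH:7]OC` differ in one group, and that group sits on C7, one of the two alkene carbons. In the first, C7 carries a cyanomethyl group, a methylene bearing the cyano group; in the second it carries a methoxy group, attached through oxygen. The other alkene carbon, C6, is a methylene end in both. The partner is the same molecule in each case, `[CH2-:5][N+:3]#[C:1]c1ccccc1`, with a terminal carbon C5 joined to N3 and a phenyl group on C1. The cyanomethyl member runs as `c1ccc([C:1]#[N+:3][CH2-:5])cc1.N#CC[CH:7]=[CH2:6]>>N#CC[C@H:7]1[CH2:5][N:3]=[C:1](c2ccccc2)[CH2:6]1`, and the methoxy member as `c1ccc([C:1]#[N+:3][CH2-:5])cc1.CO[CH:7]=[CH2:6]>>CO[C@H:7]1[CH2:5][N:3]=[C:1](c2ccccc2)[CH2:6]1`. Two bonds form in each, C1-C6 and C5-C7, while C6-C7 drops to a single bond and C1-N3 drops from a triple to a double bond. The product is a five-membered ring with one nitrogen in it. The varied group therefore stands directly on an atom that takes up a new bond.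

The forecaster reasoned that the partner would give electrons from its filled orbital into the empty orbital of the alkene. It reasoned that the lone pair of the methoxy oxygen would push into the double bond and raise both alkene orbitals. It expected conjugation in the starting alkene to be partly given up as the ring closed. Both effects should push the barrier of that member up. The forecaster thought the methylene would insulate the cyano group from the double bond. It expected a mild inductive pull there that would lower the empty orbital slightly. The forecaster concluded that the cyanomethyl member would have the lower barrier, and it reasoned its way to a figure for the gap.

Unless the sentence names something else, read every energy as electronic energy at ωB97M-V/def2-TZVP on geometries from B3LYP-D3(BJ)/def2-SVP in the gas phase and every barrier as measured from the separated molecules. The blind forecast that the cyanomethyl member would have the lower barrier holds: the barrier in electronic energy above the separated molecules at ωB97M-V/def2-TZVP//B3LYP-D3(BJ)/def2-SVP in the gas phase for the cyanomethyl member, 5.2 kcal/mol, is lower than that for the methoxy member, 11.4 kcal/mol. As for the size of the separation, the blind forecast of 3.0 kcal/mol for the gap by which the cyanomethyl member would lie below the other, both barriers taken in electronic energy above the separated molecules at ωB97M-V/def2-TZVP//B3LYP-D3(BJ)/def2-SVP in the gas phase, came out 3.2 kcal/mol too small. Going from the cyanomethyl member to the methoxy member, the barrier in electronic energy above the separated molecules at ωB97M-V/def2-TZVP//B3LYP-D3(BJ)/def2-SVP in the gas phase of the methoxy member lies 6.2 kcal/mol above that of the cyanomethyl member. The barriers can also be read on the method that supplied the geometries: the barrier in electronic energy above the separated molecules at B3LYP-D3(BJ)/def2-SVP in the gas phase for the methoxy member, 8.1 kcal/mol, is higher than that for the cyanomethyl member, 1.6 kcal/mol.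

Each transition state can now be taken in turn. By bond order is meant the Wiberg bond order in the IAO basis, at B3LYP-D3(BJ)/def2-SVP. The varied group stands on C7. The bond to look at next is the one closing on that carbon. C5-C7 at the transition state of the methoxy member, 2.44 Å, is shorter than that bond at the transition state of the cyanomethyl member, 2.57 Å. The second forming bond ends on the methylene carbon of the alkene, and there C1-C6 at the transition state of the methoxy member, 2.38 Å, is longer than that bond at the transition state of the cyanomethyl member, 2.31 Å. Within the cyanomethyl member, C5-C7 at the transition state of the cyanomethyl member, 2.57 Å, is longer than C1-C6, 2.31 Å, and C1-C6 and C5-C7 are about equally far along at the transition state of the cyanomethyl member. Within the methoxy member, C1-C6 at the transition state of the methoxy member, 2.38 Å, is shorter than C5-C7, 2.44 Å, and at the transition state of the methoxy member, C5-C7 and C1-C6 are about equally far along. Across the pair, the two members are about the same in the mean share of their change in bond order that the two forming bonds have made and the synchronicity, all at the transition state. On the position along the path, the transition state is early in both members.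

The path closes at the ring product, and at that end the reaction energy in electronic energy between the separate, relaxed molecules of the two sides at ωB97M-V/def2-TZVP//B3LYP-D3(BJ)/def2-SVP in the gas phase for the cyanomethyl member, -79.7 kcal/mol, is lower than that for the methoxy member, -74.6 kcal/mol.

Does the barrier go along with the C5-C7 distance at the transition state here?

In this pair the lower barrier in electronic energy above the separated molecules at ωB97M-V/def2-TZVP//B3LYP-D3(BJ)/def2-SVP in the gas phase goes with the longer C5-C7 distance at the transition state.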